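Which bonds have to be made and which broken, and between which labelled atoms, in `Br[C:9]#[N+:8][O-:5].C/[CH:2]=[N:6]/c1ccc(Cl)cc1>>C[C@H:2]1[O:5][N:8]=[C:9](Br)[N:6]1c1ccc(Cl)cc1`?

The step drawn here, read from left to right, is a 1,3-dipolar cycloaddition of a nitrile oxide to an imine.

Two bonds form: the new bond C9-N6 and the new bond O5-C2. No bond breaks. C9-N8 drops to a double bond, and N6-C2 drops to a single bond.

What does each molecule bring to the reacting atoms? The nitrile oxide `[O-:5][N+:8]#[C:9]Br` is a chain of bromine, C9, N8 and O5. C9 carries the bromine and a triple bond to N8. N8 bears a formal positive charge and O5 a formal negative charge, and O5 is bound to N8 alone.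

The imine `C/[CH:2]=[N:6]/c1ccc(Cl)cc1` has a double bond between C2 and N6. C2 carries a methyl group and a hydrogen. N6 carries a phenyl ring with a chlorine para to the nitrogen. The methyl group and the aryl group are drawn on opposite sides of N6-C2.

Which atom meets which? C9, the carbon of the nitrile oxide, meets N6, the imine nitrogen. O5 meets C2, the imine carbon. At the saddle point the reacting atoms C2, N6, C9, N8 and O5 form a ring of five atoms.

What is new in `C[C@H:2]1[O:5][N:8]=[C:9](Br)[N:6]1c1ccc(Cl)cc1`? It holds a five-membered ring, and the two formal charges are gone. C2 is a stereocentre bearing O5 and N6 beside its methyl group and hydrogen. C9 bears the bromine, N6 and a double bond to N8.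

Counted from the separated molecules: electronic energies, gas phase, geometries from B3LYP-D3(BJ)/def2-SVP throughout.

This step's barrier reads 10.5 kcal/mol at M06-2X/def2-TZVP and 7.3 kcal/mol at ωB97M-V/def2-TZVP, a move by -3.2 kcal/mol. That move has a median of -2.5 kcal/mol in its class (57 steps computed alike) and runs from -3.3 kcal/mol to -1.6 kcal/mol in eight of ten: this step lies inside that span. For a next step of this class computed alike: add the class's median to the barrier at M06-2X/def2-TZVP and allow for 0.9 kcal/mol: in eight of ten or more of these steps the sum lay that near the barrier at ωB97M-V/def2-TZVP. For this step too the sum came within the allowance: 8.0 kcal/mol, 0.7 kcal/mol from its barrier at ωB97M-V/def2-TZVP; without the median added the miss is 3.2 kcal/mol; this step is one of the 57 steps counted.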